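I start from the drawing: `O=[S@:7]1[CH2:1][C:9](c2cccnc2)=[CH:3][CH2:4][O:5]1>>O=[S:7]=[O:5].c1cncc([C:9](=[CH2:1])[CH:3]=[CH2:4])c1`. The ring has six atoms: S7, C1, C9, C3, C4 and O5. S7 carries an exocyclic oxygen and is bonded to the ring oxygen O5. C1 and C4 are both methylene carbons, C1 on sulfur and C4 on oxygen. C9 carries the pyridine ring. C3 holds one hydrogen and shares the ring double bond with C9.

Two bonds must break: C1-S7 and C4-O5. C1-C9 rises to a double bond. C3-C4 rises to a double bond. C9-C3 drops to a single bond. O5-S7 rises to a double bond.

As drawn, from left to right, this step is a retro-hetero-Diels-Alder loss of sulfur dioxide from a sultine to a diene.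

How high is the saddle point of this step? And what becomes of that number when I change the kind of energy, or the place I count from? I fix the convention now: energies are given in electronic energy at ωB97M-V/def2-TZVP//B3LYP-D3(BJ)/def2-SVP in the gas phase, unless something else is named, and a barrier is counted from the reactant at its lowest located minimum.

My base is a barrier of 23.2 kcal/mol in electronic energy above the reactant at its lowest located minimum at ωB97M-V/def2-TZVP//B3LYP-D3(BJ)/def2-SVP in the gas phase.

The first term I add leaves the step with a barrier of 21.5 kcal/mol in electronic energy with zero-point energy above the reactant at its lowest located minimum at ωB97M-V/def2-TZVP//B3LYP-D3(BJ)/def2-SVP in the gas phase. As a shift, going from electronic energy to electronic energy with zero-point energy at B3LYP-D3(BJ)/def2-SVP in the gas phase lowers the barrier, counted from the reactant at its lowest located minimum, by 1.7 kcal/mol.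

The next term leaves it with a barrier of 21.6 kcal/mol in enthalpy above the reactant at its lowest located minimum at ωB97M-V/def2-TZVP//B3LYP-D3(BJ)/def2-SVP in the gas phase. Again as a shift, going from electronic energy to enthalpy at B3LYP-D3(BJ)/def2-SVP in the gas phase lowers the barrier, counted from the reactant at its lowest located minimum, by 1.6 kcal/mol.

The term after that puts the step at a barrier of 21.7 kcal/mol in free energy (harmonic, 1 atm) above the reactant at its lowest located minimum at ωB97M-V/def2-TZVP//B3LYP-D3(BJ)/def2-SVP in the gas phase. Going from electronic energy to free energy (harmonic, 1 atm) at B3LYP-D3(BJ)/def2-SVP in the gas phase lowers the barrier, counted from the reactant at its lowest located minimum, by 1.5 kcal/mol.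

The soft vibrations need a word. The treatment after Grimme gives each vibration an entropy between that of a harmonic oscillator and that of a free rotor, closer to the rotor the softer the vibration, while zero-point energy and enthalpy stay harmonic. With it, the step stands at a barrier of 21.5 kcal/mol in free energy (low modes after Grimme, 1 atm) above the reactant at its lowest located minimum at ωB97M-V/def2-TZVP//B3LYP-D3(BJ)/def2-SVP in the gas phase. Going from electronic energy to free energy (low modes after Grimme, 1 atm) at B3LYP-D3(BJ)/def2-SVP in the gas phase lowers the barrier, counted from the reactant at its lowest located minimum, by 1.7 kcal/mol.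

The standard state is the last thing I change. Here I have a barrier of 21.7 kcal/mol in free energy (harmonic, 1 M) above the reactant at its lowest located minimum at ωB97M-V/def2-TZVP//B3LYP-D3(BJ)/def2-SVP in the gas phase, and beside it a barrier of 21.5 kcal/mol in free energy (low modes after Grimme, 1 M) above the reactant at its lowest located minimum at ωB97M-V/def2-TZVP//B3LYP-D3(BJ)/def2-SVP in the gas phase.

From where do I count? The reactant is one molecule, so there are no two partners to separate. One further zero remains: the end of the path itself. Counted from there, the step has a barrier of 23.2 kcal/mol in electronic energy above the minimum at the reactant end of the path at ωB97M-V/def2-TZVP//B3LYP-D3(BJ)/def2-SVP in the gas phase.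

Where does the step lead? It ends at the diene and sulfur dioxide.

The step shows a 9.7 kcal/mol reaction energy in electronic energy between the minima at the two ends of the path at B3LYP-D3(BJ)/def2-SVP in the gas phase.

The step also shows an 8.3 kcal/mol reaction energy in electronic energy between the minima at the two ends of the path at ωB97M-V/def2-TZVP//B3LYP-D3(BJ)/def2-SVP in the gas phase.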